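Start at the reacting atoms of the drawing, with the adduct on the left and the product on the right: `COC[N+:2]([BH-:1](C)C)=[C:4](C)C>>COC[N:2]([B:1](C)C)[CH:4](C)C`. As drawn, from left to right, this step is a hydride shift from boron to carbon in the Lewis adduct of a borane and an imine. The step starts from the Lewis adduct of the borane and the imine, and the B-N bond stays; the saddle point and the path are computed here for that adduct alone, in the gas phase. In the reactant `COC[N+:2]([BH-:1](C)C)=[C:4](C)C`, B1 carries two methyl groups and the hydrogen H1, and its fourth bond runs to N2. B1 bears a formal negative charge and N2 a formal positive charge. Besides B1, N2 bears a methoxymethyl group, whose ether oxygen stands one carbon away from N2, and N2 is double-bonded to C4. C4 carries two methyl groups and has no hydrogen in the adduct. The B1-H1 bond breaks, H1 passes to C4, and the new C4-H1 bond forms. The C4-N2 double bond drops to a single bond. The product `COC[N:2]([B:1](C)C)[CH:4](C)C` has no formal charges. There B1 has three neighbours: two methyl groups and N2. C4 has four: two methyl groups, N2 and the former H1. The group on N2 that holds C4 is now an isopropyl group. Every barrier here is an electronic energy at B3LYP-D3(BJ)/def2-SVP; as its zero a barrier has the reactant at its lowest located minimum; no structure was relaxed in a solvent model: each such model acts on the gas-phase geometries as they are. For this step the calculation gives a barrier of 23.9 kcal/mol in the gas phase and of 25.8 kcal/mol in a conductor-like polarizable continuum model of acetonitrile, a shift of +1.9 kcal/mol with the change of medium. In the class as counted, 108 steps, the median of the shifts is +2.7 kcal/mol, and +1.9 kcal/mol to +3.3 kcal/mol is the span of eight in ten; this step is one of the counted; it lies at the lower edge of that span. As for a further step of this class, the barrier in the conductor-like model of acetonitrile is estimated as the one in the gas phase plus 2.7 kcal/mol, in most cases within 0.8 kcal/mol, the farthest that the span runs from its median; the margin speaks of the shift alone and leaves open whether the continuum model is right. Worked through for this step, 23.9 kcal/mol plus 2.7 kcal/mol equals 26.6 kcal/mol, while the conductor-like model of acetonitrile gives 25.8 kcal/mol; the two lie 0.8 kcal/mol apart, inside the margin; had nothing been added, 1.9 kcal/mol would lie between the two.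

How often such an estimate holds was counted on some computed cases of the class; for further cases it may hold less often.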